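Start with what the drawing gives you: `C[CH:1]=[N+:3]=[N-:9].C[C:2](C)=[CH:4]C=O>>C[C@H:1]1[N:3]=[N:9][C@@H:4](C=O)[C:2]1(C)C`. What sits on the reacting atoms? In the left partner, C1 carries one methyl group and one hydrogen, and it is double-bonded to N3, which is double-bonded in turn to the terminal N9. This is a diazo group, with a formal plus on N3 and a formal minus on N9. And the second partner? Its carbon-carbon double bond joins C2 and C4. C2 carries two methyl groups and no hydrogen. C4 carries one hydrogen and the formyl group, so the aldehyde stands directly on the double bond, at C4.

Now read the product, atom by atom. Which new neighbours do you find? C1 is bonded to C2, and N9 is bonded to C4, so two bonds form: C1-C2 and N9-C4. These close a ring of five members, running C1, N3, N9, C4, C2. What becomes of the old double bonds? C1-N3 drops to a single bond, and C2-C4 drops to a single bond. The two nitrogens are drawn doubly bonded on both sides of the arrow, and the formal charges are gone from the product. The substituents keep their places: the methyl group on C1, the pair of methyl groups on C2, the formyl group on C4. You can also see that C1 and C4 are stereocentres in the product, while C2 is a quaternary carbon between them.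

Both new bonds form in the same step, so you have one saddle point to think about. There the reacting atoms form a ring of five atoms, and the carbonyl of the formyl group is s-cis to the reacting C2-C4 double bond. How high does that saddle point stand?

No structure was relaxed in a solvent: each number there rests on single points at the gas-phase geometries and is set against the gas phase; energies are electronic, at B3LYP-D3(BJ)/def2-SVP, the barrier counted from the complex of the two partners; 0.5 kcal/mol or less counts as about the same. For this step the calculation gives a barrier of 14.1 kcal/mol in the gas phase. In the conductor-like model acetonitrile lowers the barrier by 1.1 kcal/mol and toluene lowers it by 0.5 kcal/mol: the second counts as about the same as in the gas phase. In SMD acetonitrile lowers the barrier by 0.5 kcal/mol and toluene raises it by 0.2 kcal/mol: both count as about the same as in the gas phase. For toluene SMD leaves the barrier 0.7 kcal/mol above the conductor-like model's, the larger of the two gaps between the models. The charges are IAO charges. The labelled atoms are C1, the diazo carbon, N3 and N9, the two nitrogens of the diazo group, and C2 and C4, the two carbons of the alkene; at them C1-C2 and N9-C4 form, while C1-N3 and C2-C4 drop to single bonds. Signs aside, the labelled atoms bear 0.30 e less charge at the transition state than at the reactant end of the path. Of every 100 steps computed alike whose labelled atoms bear over 0.10 e less charge, signs aside, at the transition state, acetonitrile in the conductor-like model lowers the barrier in 31, leaves it about the same in 37 and raises it in 32: this step is one of the 31 with the lower barrier; in SMD acetonitrile leaves this step's barrier about the same.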